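What does the step `C[CH-:4]/[NH+:2]=[CH:3]/N.O[CH3:7]>>C[CH:4]([NH:2][CH2:3]N)[CH2:7]O` do to its reacting atoms, and what barrier does it carry? The ring in which the bonds change at the saddle point holds five atoms: C4, N2, C3, H7 and C7. The steps of one class all share one pattern of changing bonds between the same elements; in this step a carbon-carbon bond forms, a carbon-hydrogen bond forms, a carbon-hydrogen bond breaks and a carbon-nitrogen double bond becomes a single bond; the members are steps that start from two molecules, taken from a public data set and computed anew. The sorting looks at the changing bonds and at which of them share an atom, at nothing beyond in the molecules; the members hold up to 10 non-hydrogen atoms. One molecule, `C[CH-:4]/[NH+:2]=[CH:3]/N`, is an open chain of five non-hydrogen atoms with two formal charges of opposite sign. C4 carries the negative charge and bears a methyl group and one hydrogen. N2 carries the positive charge and bears one hydrogen; a single bond joins it to C4 and a double bond joins it to C3. C3 bears an amino group and one hydrogen. The other molecule, `[CH3:7]O`, is methanol, which is neutral: C7 bears a hydroxyl group and three hydrogens, and H7 is one of these three. In the step, the C7-H7 bond breaks, the C3-H7 bond forms, the C4-C7 bond forms, and C3-N2 drops to a single bond. The product, `C[CH:4]([CH2:7]O)[NH:2][CH2:3]N`, is neutral at every atom. C4 now bears C7 as a new carbon neighbour, and C7 has two hydrogens beside its hydroxyl group. C3 is now a methylene carbon between N2 and the amino group. Measured from the separated molecules, the two barriers share one level, B3LYP-D3(BJ)/def2-SVP, which also gave geometries and harmonic frequencies; each gas counts as ideal, 1 atm, 298.15 K; in this class two molecules meet at the saddle point. To reach a free energy of activation the electronic barrier is corrected for zero-point energy, for thermal enthalpy and, through minus the temperature times its change, for entropy. This step's barrier: 27.8 kcal/mol in electronic energy, 37.6 kcal/mol in free energy; the correction is +9.8 kcal/mol. By itself the entropy term is +11.6 kcal/mol: two molecules that moved freely are one unit at the saddle point, and that motion is now vibration. Counted over 64 of the class's steps, the correction has a median of +9.7 kcal/mol; the middle four fifths reach from +8.0 kcal/mol to +11.4 kcal/mol; the step told here lies inside that range. Adding 9.7 kcal/mol to the electronic barrier of each of these steps gave the one in free energy to within 1.7 kcal/mol in at least four cases in five: the margin to keep. For this step the sum is 37.5 kcal/mol, the computed barrier 37.6 kcal/mol: a gap of 0.1 kcal/mol, inside the margin.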